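The forecaster could see the drawn structures and the list of bonds that change, and it could see no number from the calculation. The drawing is this: `C1[C@H](NC(OCc2ccccc2)=O)C[C@@H]2SC[C@H]([N:4]12)C#N.[CH2:7](C=C)[Br:5]>>C=C[CH2:7][N@@+:4]12C[C@H](NC(=O)OCc3ccccc3)C[C@@H]1SC[C@H]2C#N.[Br-:5]`. The drawing shows a substitution of halide by a tertiary amine.

The substrate is built from two fused five-membered rings, with a sulfur in one ring and a carbamate side chain on the other. N4 is bonded to three carbons: one bears the cyano group, one also bears the sulfur, and the third is a ring methylene. The allyl bromide carries Br5 on C7, and C7 stands next to the carbon-carbon double bond. N4-C7 forms and C7-Br5 breaks. In the product N4 carries a formal plus charge, and Br5 is a bromide anion.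

The forecaster reasoned that two neutral partners would become an ion pair. It expected that separation of charge to cost energy. It thought the nitrogen would be hard to reach at the ring junction. It also reasoned that the cyano and sulfur carbons would draw electron density from the nitrogen. The forecaster argued that the allyl double bond should help at C7. Bromide should leave easily, and the carbamate hydrogen might help hold it as it departs. The forecaster judged that these effects would roughly cancel. For the geometry, the forecaster pictured a product-like transition state. The carbon-bromine bond should be stretched beyond its normal length, and the forming nitrogen-carbon bond should be fairly short.

The source of both geometries and energies is OrbMol v2, which is a neural network potential. Barriers count from the partners' complex, in gas-phase electronic energy, unless noted.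

Now the height of the step. The computation finds a 35.3 kcal/mol barrier. The blind forecast of 23.0 kcal/mol for the barrier ended up 12.3 kcal/mol too low. One initial conformer lies behind the barrier.

Next comes the look of the saddle point. GFN2-xTB gave the Wiberg bond orders and the charges. The two changing bonds appear as N4-C7 with a bond order of 0.42 in the transition structure and C7-Br5 with a bond order of 0.38. On the two partners, the substrate has given up charge at the saddle point, and the allyl bromide has taken up charge at the saddle point.

For the new bond, the optimised structures have an N4-C7 separation of 1.53 Å at the path's product end and N4-C7 measuring 1.87 Å in the transition structure. The forecast of 2.07 Å for N4-C7 ended up 0.20 Å too long.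

For the bond to bromine, the optimised structures have a C7-Br5 distance of 1.96 Å at the reactant end of the path and C7-Br5 measuring 2.67 Å at the saddle point. The guess of 2.50 Å for C7-Br5 proved 0.17 Å too short. The potential stands in for ωB97M-V with def2-TZVPD.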